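Bonds to make and bonds to break, on this labelled reaction: `c1cc(c(-c2ccc3c(c2)OCCO3)cc1)[CH:1]=[O:2].[OH:9][C:3]([C@H]1[N:4]([C:5]2CCOC[CH:6]=2)CCC1)=O>>O1C[C@@H:6](/[C:5](=[N+:4]2/CCC[C@H]2[C:3](=O)[O-:9])CC1)[C@@H:1](c1ccccc1-c1ccc2OCCOc2c1)[OH:2]`. C1-C6 forms and O2-H9 forms, while H9-O9 breaks. C1 is the aldehyde carbon of the substrate, and C6 is the ring carbon at the end of the double bond in the pyranone proline enamine. H9 sits on O9, in the acid group of that same enamine. Between the two sides, C5-C6 turns into a single bond, N4-C5 becomes double and O2-C1 turns into a single bond. What happens here is an addition of a proline enamine to an aldehyde.

How high is the barrier for all this? Does one saddle point give us one number, or several? Which kind of energy do we quote, and where does the count begin?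

Let us fix our terms: gas-phase electronic energy is meant, counted from the separate molecules, unless said otherwise. Behind both geometries and energies stands a neural network potential named OrbMol v2. The saddle point of this step has a barrier of 3.7 kcal/mol in electronic energy above the isolated molecules. The path was followed from a single initial conformer.

Now we go from the bare electronic energy to free energy. The treatment of low modes after Grimme gives each vibration an entropy between that of a harmonic oscillator and that of a free rotor, closer to the rotor the softer the vibration, while zero-point energy and enthalpy stay harmonic. The barrier from the separate molecules grows by 16.3 kcal/mol once free energy (298 K and 1 atm, Grimme's treatment of low modes) replaces electronic energy. We write a barrier of 20.0 kcal/mol in free energy above the separated molecules on the board.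

Next, the zero of the count. We have two molecules, and we can count with them apart or with them together. Counting from the partners' complex instead of the separated molecules puts 13.2 kcal/mol on the electronic barrier. That count gives the saddle point a barrier of 16.9 kcal/mol in electronic energy above the two partners' complex. In free energy the same count gives a barrier of 17.2 kcal/mol in free energy above the complex of both partners.

And the other side of the step? In the product, N4 carries the positive charge, O9 the negative charge, and C1 bears the new hydroxyl group. This step has a reaction energy that comes to 0.5 kcal/mol in electronic energy between the minima at either end (a count that starts at the reactant complex). The potential imitates ωB97M-V with def2-TZVPD. To agree with DFT on similar steps, the energy of the saddle point was lowered by three tenths of a kcal/mol. Zero-point energy is not part of the electronic energies, while a hydrogen moves in this step.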